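Read as drawn, the reacting atoms carry their groups as follows: `CN(C)C(=O)[CH:5]=[N+:3]=[N-:4].CS[C:6]#[C:7]C>>CS[C:6]1=[C:7](C)[C@H:5](C(=O)N(C)C)[N:3]=[N:4]1`. C5 bears one hydrogen and the carbonyl carbon of a dimethylamide group, and it is double-bonded to N3, which is joined to the terminal N4. On the alkyne, C6 bears a methylthio group and C7 a methyl group. As drawn, from left to right, this step is a 1,3-dipolar cycloaddition of a diazo compound to an alkyne. The new bonds C5-C7 and N4-C6 close a five-membered ring, C6-C7 goes from a triple to a double bond, and C5-N3 drops to a single bond.

The forecaster reasoned that the methylthio group on C6 would polarise the alkyne toward the pairing of C5 with C7 and N4 with C6. One would expect the amide group on C5 to lower the donor orbital of the diazo unit somewhat. The thioether should raise the levels of the alkyne, and the orbital gap should stay moderate. The forecaster judged that the s-trans arrangement of the amide carbonyl would give up a small electrostatic contact. This path would then lie a little above the lowest one. The forecaster expected the step to be strongly downhill, with two new sigma bonds paid for by one alkyne pi bond and the dipole. The new ring and the substitution at C6 and C7 should temper that release.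

Energies are given in electronic energy at ωB97M-V/def2-TZVP//B3LYP-D3(BJ)/def2-SVP in the gas phase and a barrier is counted from the separated molecules, unless something else is named. For the saddle point of this step, the calculation arrives at a 19.5 kcal/mol barrier at ωB97M-V/def2-TZVP//B3LYP-D3(BJ)/def2-SVP in the gas phase, in electronic energy, above the separated molecules. The blind forecast of 19.0 kcal/mol for the barrier in electronic energy above the separated molecules at ωB97M-V/def2-TZVP//B3LYP-D3(BJ)/def2-SVP in the gas phase lies 0.5 kcal/mol under the calculated value and counts as a hit.

The same saddle point can be quoted in other kinds of energy. With the zero-point energy included, it stands at a 20.7 kcal/mol barrier at ωB97M-V/def2-TZVP//B3LYP-D3(BJ)/def2-SVP in the gas phase, in electronic energy with zero-point energy, above the separated molecules. Enthalpy comes next, with a 20.1 kcal/mol barrier at ωB97M-V/def2-TZVP//B3LYP-D3(BJ)/def2-SVP in the gas phase, in enthalpy, above the separated molecules. The free energy of activation is the difference in free energy between the saddle point and the separated molecules in a chosen standard state. The first such value is a 34.1 kcal/mol barrier at ωB97M-V/def2-TZVP//B3LYP-D3(BJ)/def2-SVP in the gas phase, in free energy (harmonic, 1 atm), above the separated molecules. The treatment of low modes yields a 34.7 kcal/mol barrier at ωB97M-V/def2-TZVP//B3LYP-D3(BJ)/def2-SVP in the gas phase, in free energy (low modes after Grimme, 1 atm), above the separated molecules. The change of standard state gives a 32.2 kcal/mol barrier at ωB97M-V/def2-TZVP//B3LYP-D3(BJ)/def2-SVP in the gas phase, in free energy (harmonic, 1 M), above the separated molecules. Both changes in combination give a 32.8 kcal/mol barrier at ωB97M-V/def2-TZVP//B3LYP-D3(BJ)/def2-SVP in the gas phase, in free energy (low modes after Grimme, 1 M), above the separated molecules.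

The level of theory is the other choice open on fixed structures. On the geometries optimised at B3LYP-D3(BJ)/def2-SVP, the saddle point's and those of the minima on both sides, the barrier in electronic energy above the separated molecules in the gas phase comes to 14.8 kcal/mol at B3LYP-D3(BJ)/def2-SVP, 22.3 kcal/mol at B3LYP/6-31G(d), 12.6 kcal/mol at B3LYP-D3(BJ)/6-31G(d), 16.8 kcal/mol at PBE0-D3(BJ)/def2-TZVP and 19.5 kcal/mol at ωB97M-V/def2-TZVP. Each value can also be set against the level of the geometries. With B3LYP-D3(BJ)/def2-SVP as the reference, B3LYP/6-31G(d)//B3LYP-D3(BJ)/def2-SVP gives a barrier, counted from the separated molecules, that is 7.5 kcal/mol higher, in electronic energy in the gas phase. Adding the dispersion term to that same basis gives the next comparison: with B3LYP-D3(BJ)/def2-SVP as the reference, B3LYP-D3(BJ)/6-31G(d)//B3LYP-D3(BJ)/def2-SVP gives a barrier, counted from the separated molecules, that is 2.2 kcal/mol lower, in electronic energy in the gas phase. The third comparison concerns the other hybrid functional: with B3LYP-D3(BJ)/def2-SVP as the reference, PBE0-D3(BJ)/def2-TZVP//B3LYP-D3(BJ)/def2-SVP gives a barrier, counted from the separated molecules, that is 2.0 kcal/mol higher, in electronic energy in the gas phase.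

The step leads to the ring. It ends with a -42.6 kcal/mol reaction energy at ωB97M-V/def2-TZVP//B3LYP-D3(BJ)/def2-SVP in the gas phase, in electronic energy, between the minima at the two ends of the path. The geometry level has a -37.9 kcal/mol reaction energy at B3LYP-D3(BJ)/def2-SVP in the gas phase, in electronic energy, between the minima at the two ends of the path. The step also has a -50.7 kcal/mol reaction energy at ωB97M-V/def2-TZVP//B3LYP-D3(BJ)/def2-SVP in the gas phase, in electronic energy, between the separate, relaxed molecules of the two sides. The blind forecast of -40.0 kcal/mol for the reaction energy in electronic energy between the separate, relaxed molecules of the two sides at ωB97M-V/def2-TZVP//B3LYP-D3(BJ)/def2-SVP in the gas phase lies 10.7 kcal/mol over the calculated value.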